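`C1[C@@H:4]2[CH2:6][O:5][CH2:1][C@H:8]12`

The bonds that change lie in a ring of six reacting atoms: H1, C1, O5, C6, C4 and C8. In the reactant `C1[C@@H:4]2[CH2:6][O:5][CH2:1][C@H:8]12` these belong to a bicycle, an oxygen-containing five-membered ring that shares the C8-C4 edge with a cyclopropane. The product is the open chain `C([CH:4]=[CH2:6])[CH2:8][CH:1]=[O:5]`.

Which bonds have to change? C1-H1 breaks and C8-H1 forms, so the hydrogen shifts from the carbon next to oxygen to its neighbour C8. O5-C6 breaks, and C8-C4 breaks. C1-O5 rises to a double bond, giving the aldehyde group, and C6-C4 rises to a double bond, giving the vinyl group.

The saddle point and the energies at B97-D3/def2-mSVP are those of the data set of Grambow, Pattanaik and Green: electronic energies in the gas phase, each side as the set optimised it. The set checked that the motion of the imaginary mode fits the bonds that change and reports no path followed down from the saddle point. Bond orders (Wiberg, IAO basis) and IAO charges are ours, at B3LYP-D3(BJ)/def2-SVP on the set's geometries, as is any energy named at that level.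

What does the saddle point look like? The optimised structure has lengths of 1.81 Å for C8-H1 and 1.17 Å for C1-H1 and 2.55 Å for O5-C6 and 2.04 Å for C8-C4 at the transition state. For the hydrogen's old bond the reference is a C1-H1 distance of 1.10 Å in the reactant. The two ring bonds that break have an O5-C6 distance of 1.43 Å and a C8-C4 distance of 1.51 Å.

How far has each bond come in terms of bond order? On the skeleton: O5-C6 stands at 80% of its change in bond order at the transition state, and C8-C4 stands at 70% of its change in bond order. On the hydrogen: C1-H1 stands at 26% of its change in bond order, and C8-H1 stands at 18% of its change in bond order.

How does the skeleton compare with the hydrogen shift? At the transition state, O5-C6 is further along than C8-H1, and at the transition state, C8-C4 is further along than C1-H1. This unevenness is expressed by a synchronicity of 0.63 at the transition state.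

Where does the saddle point stand between the two sides? Over all of them, the four forming and breaking bonds have made 48% of their change in bond order on average at the transition state, and the transition state is central.

Does oxygen take up charge as its bond to C6 opens? The atom carries a charge of -0.41 e on O5 in the reactant and a charge of -0.57 e on O5 at the transition state.

How high is the climb? The calculation finds a 58.6 kcal/mol barrier above the reactant.

How do the two sides compare? The step has a reaction energy that comes to -8.8 kcal/mol.

And the way back? It faces a reverse barrier above the product that comes to 67.4 kcal/mol.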